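Take the step `[H]/N=[CH:4]\[C@H:6](C)/[C:5](C)=[N:9]/C>>[H]/N=[CH:4]\[N:9](C)/[C:5](C)=[CH:6]\C`: what has to be made is C4-N9, and what has to be broken is C6-C4. By its class are meant the steps of two public data sets, computed anew, that share its pattern of bonds formed, broken and changed in order between the same elements.

Now look at the structures in front of you. What is the reactant? It is an open chain that carries two imine units. At one end stands C4, which bears one hydrogen and is double-bonded to a nitrogen that carries a hydrogen. At the other end stands C5, which bears a methyl group and is double-bonded to N9, and N9 carries a methyl group of its own. Between these two units lies C6, bonded to both C4 and C5 and bearing one hydrogen and a methyl group. With four different neighbours, C6 is a stereocentre.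

So what happens to these atoms? C4 leaves C6 and binds to N9, taking its hydrogen and its double bond to nitrogen along with it. In the same step, C6-C5 rises to a double bond and C5-N9 drops to a single bond. Does any hydrogen change its place? None does: every hydrogen stays on the atom that bears it in the reactant. And what shape do the reacting atoms take at the saddle point? There, C4, C6, C5 and N9 form a ring of four atoms.

What is new in the product? It is an amidine whose N9 bears three carbons: C4, C5 and its methyl group. C5 and C6 now share a carbon-carbon double bond, and C6, with its hydrogen and methyl group, is a stereocentre no more.

Gas phase, electronic energies, barriers from the minimum at the reactant end of the path; the geometries come from B3LYP-D3(BJ)/def2-SVP. +0.7 kcal/mol: by so much this step's barrier moves from M06-2X/def2-TZVP, 52.5 kcal/mol, to ωB97M-V/def2-TZVP, 53.2 kcal/mol. Of its class 282 steps are computed alike: for them that move has a median of -0.1 kcal/mol, and eight of ten lie between -0.8 kcal/mol and +1.0 kcal/mol: this step lies inside that span. The class's median move, -0.1 kcal/mol, is small: what counts on a next step of this class computed alike is the allowance: the barrier at M06-2X/def2-TZVP with the median added came within 1.1 kcal/mol of the barrier at ωB97M-V/def2-TZVP in eight of ten or more of these steps. On this step itself 52.5 kcal/mol with the median added gives 52.4 kcal/mol, 0.8 kcal/mol from the 53.2 kcal/mol at ωB97M-V/def2-TZVP: within that allowance; taken as it is, the barrier at M06-2X/def2-TZVP misses that at ωB97M-V/def2-TZVP by 0.7 kcal/mol; this step is itself among the 282 steps counted.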